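`C[O:7][C@@:1](C)(N)[C@@H:8](C)[OH:6]`

Question: how does the exchange of the two oxygen atoms between C1 and C8 in `CO[C@@](C)(N)[C@@H](C)O` take place, what does its saddle point look like, and how high is its barrier?

Begin with the groups on the reacting atoms. In the reactant `C[O:7][C@@:1](C)(N)[C@@H:8](C)[OH:6]`, C1 is a carbon without hydrogen: it bears a methyl group, an amino group, the methoxy oxygen O7 and the neighbouring carbon C8. C8 bears one hydrogen, a methyl group and the hydroxyl oxygen O6. In the product `C[O:7][C@@H:8](C)[C@@:1](C)(N)[OH:6]`, the methoxy oxygen sits on C8 and the hydroxyl oxygen on C1, beside the amino group. The carbon skeleton is drawn alike on both sides, and O6 keeps its hydrogen. Four bonds change. C1-O7 breaks and C8-O6 breaks. C1-O6 forms and C8-O7 forms. The four reacting atoms C1, O7, C8 and O6 make up a ring of four atoms at the transition state.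

What would one expect from the structures alone? The forecaster pictured both oxygens bridging the two carbons at once. The forecaster reasoned that the amino group could push electron density toward C1, so that the methoxy oxygen should come off C1 cheaply and should reach toward C8 readily. It reasoned that C8 has only a methyl group and no such help, so the hydroxyl oxygen should be reluctant to leave it. The forecaster concluded that C8-O7 would be further along than C8-O6 at the saddle point. Both distances at C8 were expected to be close to each other, with the breaking one expected to be slightly the longer. On the barrier, the forecaster argued that weakening two carbon-oxygen bonds at once should be costly, and that only the amino donation would offset this.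

Now the geometry of the saddle point. The calculation gives 2.22 Å for C1-O7 and 1.93 Å for C8-O6 and 2.16 Å for C1-O6 and 1.96 Å for C8-O7 at the transition state. On the breaking bond at C8: the forecast of 2.00 Å for C8-O6 came out 0.07 Å too long, which counts as a hit. On the forming bond at C8: the forecast of 1.95 Å for C8-O7 came out 0.01 Å too short, which counts as a hit. The two bonds to C1 can be set against those to C8: C1-O7 at the transition state, 2.22 Å, is longer than C8-O6, 1.93 Å, and C1-O6 at the transition state, 2.16 Å, is longer than C8-O7, 1.96 Å.

How far has each bond come? A word on the measure is needed here: the bond orders are of Wiberg's kind, in the IAO basis and the charges are IAO charges, at B3LYP-D3(BJ)/def2-SVP on the data set's geometries. For the two breaking bonds the calculation finds that C1-O7 stands at 84% of its change in bond order at the transition state, and that C8-O6 stands at 58% of its change in bond order. For the two forming bonds it finds that C1-O6 stands at 19% of its change in bond order, and that C8-O7 stands at 37% of its change in bond order. On the two bonds at C8: the blind forecast that C8-O7 would be further along than C8-O6 at the transition state does not hold: at the transition state, C8-O7 is less advanced than C8-O6. At C1 the calculation says that at the transition state, C1-O7 is further along than C1-O6. Where does the charge sit in this picture? The calculation gives a charge of 0.33 e on C1 at the transition state and a charge of 0.12 e on C8; the two oxygens show a charge of -0.73 e on O6 and a charge of -0.59 e on O7. Does the saddle point look like one side or the other? Over the whole ring, the four forming and breaking bonds have made 49% of their change in bond order on average, and the saddle point is central.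

Only now the energies, with their convention: unless something else is named, an energy here is an electronic energy at B3LYP-D3/TZVP in the gas phase, and a barrier is counted from the reactant as the data set optimised it on its own. The RGD1 data set gives the energies, at B3LYP-D3/TZVP; ours, on the set's geometries, are the bond orders and charges, at B3LYP-D3(BJ)/def2-SVP; the set assigned the saddle point to this reaction with a trained classifier, and it reports no path followed from it at a DFT level. The data set lists this step in the opposite direction: the side told here as the reactant is the one that it lists as the product, and the barrier told here is counted from the data set's own energies of the saddle point and of that side. For the exchange the calculation gives a barrier in electronic energy at B3LYP-D3/TZVP in the gas phase (above the reactant as the data set optimised it on its own) that comes to 64.6 kcal/mol. On this height: the blind forecast of 52.0 kcal/mol for the barrier in electronic energy at B3LYP-D3/TZVP in the gas phase (above the reactant as the data set optimised it on its own) came out 12.6 kcal/mol too low. How do the two sides compare? The calculation gives a -2.4 kcal/mol reaction energy in electronic energy at B3LYP-D3/TZVP in the gas phase (between the molecules of the two sides, each as the data set optimised it on its own). For the way back it gives a reverse barrier in electronic energy at B3LYP-D3/TZVP in the gas phase (above the product as the data set optimised it on its own) that comes to 67.0 kcal/mol.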